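Here is the step on the board: `[Pd+:4](<-[OH:6][B-:1]1([c:5]2ccc(cc2)F)OCCO1)(<-[P:2](C1CCCCC1)(C1CCCCC1)C1CCCCC1)[c:3]1cc(on1)CN1CCN/C1=C\[N+](=O)[O-]>>[Pd:4](<-[OH:6][B:1]1OCCO1)(<-[P:2](C1CCCCC1)(C1CCCCC1)C1CCCCC1)([c:3]1cc(on1)CN1/C(=C/[N+](=O)[O-])NCC1)[c:5]1ccc(F)cc1`. The step is a transmetalation from boron to palladium. We start at the nitro group, step along its alkene to the five-membered ring with two nitrogens, cross the methylene link to the isoxazole ring, and arrive through C3 at Pd4. Pd4 carries tricyclohexylphosphine through P2. The last arm on Pd4 is the hydroxyl O6, which leads to B1, and B1 holds the fluorophenyl ipso carbon C5 along with both oxygens of a five-membered ring joined by an ethylene bridge. The drawing leaves it out, but C5 bridges B1 and Pd4 from the start. Pd4-C5 forms and C5-B1 breaks. The neural network potential OrbMol v2 gave both geometries and energies.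

The forecaster saw a formally cationic palladium on an electron-poor isoxazolyl carbon, with a tetrahedral boronate held through the bridging hydroxyl. With the ipso carbon already against the metal, the forecaster judged that most of the organisation cost had been paid and only a small motion remained. The electron-poor heteroaryl kept palladium electrophilic, the forecaster reasoned, while the negatively charged boron made the carbon-boron bond a good donor, and para fluorine took away only a little nucleophilicity. At the transition state the forecaster pictured the ipso carbon bridging both centres in a four-membered ring through the hydroxyl oxygen, with the aryl ring tilted, the palladium-carbon bond only a little past its final length and the boron-carbon bond well stretched, and this pointed to a small barrier. The forecaster counted on the product to gain a full palladium-aryl sigma bond, cancel the charge separation and let boron relax into a planar, conjugated ring, a strong driving force. Against that stood a weaker donor at the oxygen and an aryl group opposite the bulky phosphine, yet the forecaster still settled on clear exothermicity.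

Now we read the calculation. The potential mimics ωB97M-V/def2-TZVPD. We begin with the energies. The zero is the starting minimum, in gas-phase electronic energy. The step climbs over a barrier of 10.2 kcal/mol. The barrier is that of one initial conformer. The guess for the barrier, 9.0 kcal/mol, came out 1.2 kcal/mol too low. The ledger also lists 12.5 kcal/mol for the reverse step, and the step ends 2.3 kcal/mol below its start. The guess for the end minus the start, -15.0 kcal/mol, ended up 12.7 kcal/mol too low.

Now we sketch the geometry. At the top C5 stands opposite P2, and O6 opposite C3. The angle P2-Pd4-C5 is 175° at the top and 176° at the finish. At the outset Pd4-C5 is 2.39 Å, at the top 2.16 Å, at the finish 2.04 Å. The forecast of 2.15 Å for the forming bond at the saddle point came out 0.01 Å too short. C5-B1 moves from 1.63 Å at the outset to 2.00 Å at the top. For the breaking bond at the transition state the forecast was 1.90 Å, 0.10 Å too short. We then turn to the bridge through O6. B1-O6 is 1.56 Å at the outset, 1.46 Å at the top and 1.39 Å at the finish. At the outset Pd4-O6 is 2.12 Å, at the top 2.15 Å. Last come the remaining bonds on the metal. At the outset Pd4-P2 is 2.27 Å, at the top 2.32 Å, at the finish 2.39 Å, and Pd4-C3 keeps the value 1.97 Å from start to end. We stop the board at this step. The remaining steps of the cycle were not computed.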